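The bonds to be made and broken are named by the labels of `CC(C)(C)C[C:3](C)=[O+:2][BH3-:1]>>CC(C)(C)C[C@H:3](C)[O:2][BH2:1]`: H1-C3 forms and B1-H1 breaks. As drawn, from left to right, this step is a hydride shift from boron to carbon in the Lewis adduct of a borane and a carbonyl compound. The reactant is one molecule and the product is one molecule of the same composition; no second species takes part. The carbonyl part of the reactant is a methyl ketone: C3 bears a methyl group and a methylene group, the methylene group carries a tert-butyl group, and C3 is joined to O2 by a double bond. O2 is also bonded to boron, and the formal charges are drawn on that pair of atoms: plus on O2, minus on B1. B1 bears three hydrogens, and H1 is the one among them that moves. Along the chain of the drawn reactant, H1 is bonded to B1, B1 to O2 and O2 to C3, so H1 and C3 stand three bonds apart. C3 bears no hydrogen in the reactant. The methyl, methylene and tert-butyl groups take part in none of the listed bond changes.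

The product is an alkoxyborane without formal charges. H1 is the new substituent on C3, which now bears four different groups and is drawn with one defined configuration. C3-O2 drops to a single bond. B1 bears two hydrogens, and B1-O2 is drawn as a single bond on both sides of the reaction.

On geometries from B3LYP-D3(BJ)/def2-SVP throughout: electronic energies in the gas phase, with barriers from the reactant at its lowest located minimum. This step's barrier is 15.4 kcal/mol at M06-2X/def2-TZVP and 15.3 kcal/mol at ωB97M-V/def2-TZVP: it moves by -0.1 kcal/mol. Eight of ten of the 120 steps of its class computed alike show a move between -0.3 kcal/mol and +0.4 kcal/mol, with a median of 0.0 kcal/mol: this step lies inside that span. The class's median move, 0.0 kcal/mol, is small: what counts on a next step of this class computed alike is the allowance: the barrier at M06-2X/def2-TZVP with the median added came within 0.4 kcal/mol of the barrier at ωB97M-V/def2-TZVP in eight of ten or more of these steps. On this step itself 15.4 kcal/mol with the median added gives 15.4 kcal/mol, 0.1 kcal/mol from the 15.3 kcal/mol at ωB97M-V/def2-TZVP: within that allowance; taken as it is, the barrier at M06-2X/def2-TZVP misses that at ωB97M-V/def2-TZVP by 0.1 kcal/mol; this step is itself among the 120 steps counted.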